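The ring of atoms in which the bonds change has six members at the saddle point, and those atoms belong to this reaction: `O=[N+]([O-])c1ccc([C:7]#[C:1][CH2:8][O:6][CH:4]=[CH2:3])cc1>>O=[N+]([O-])c1ccc([C:7]([CH2:3][CH:4]=[O:6])=[C:1]=[CH2:8])cc1`. As drawn, from left to right, this step is a propargyl Claisen-type [3,3]-sigmatropic rearrangement to an allene.

The starting material `[CH2:3]=[CH:4][O:6][CH2:8][C:1]#[C:7]c1ccc([N+](=O)[O-])cc1` is a single molecule with a vinyl ether at one end and an aryl alkyne at the other. C3 is the terminal methylene of the vinyl group, and C4 is the carbon that bears the oxygen, with C3-C4 as the double bond. O6 links C4 to the methylene carbon C8, and C8 is attached to the alkyne carbon C1. C1-C7 is the triple bond, and C7 carries a benzene ring with a nitro group para to the alkyne. Read in order, the reacting atoms form the chain C3, C4, O6, C8, C1, C7, and nothing joins its two ends in the drawn starting material.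

The new bond is C3-C7, a carbon-carbon single bond between the ends of that chain. O6-C8 breaks. C4-O6 rises to a double bond, and C3-C4 drops to a single bond. C8-C1 rises to a double bond, and C1-C7 drops from a triple to a double bond. The nitro group and the benzene ring are drawn the same on both sides.

The product `[CH2:8]=[C:1]=[C:7]([CH2:3][CH:4]=[O:6])c1ccc([N+](=O)[O-])cc1` has two new features: an aldehyde, with O6 as its carbonyl oxygen on C4, and an allene with a terminal methylene at C8. C7 now bears the aryl group and the methylene C3, which links the allene to the aldehyde.

B3LYP-D3(BJ)/def2-SVP, gas phase, for energies, geometries and harmonic frequencies alike; in this class one molecule passes through the saddle point, and both barriers count from the reactant at its lowest located minimum. Zero-point energy is what a molecule's vibrations keep at absolute zero; a barrier takes in its change from starting point to saddle point. A correction of -2.0 kcal/mol leads from 29.7 kcal/mol in electronic energy to 27.7 kcal/mol with zero-point energy. Four in five of 177 counted reactions of the class show a correction from -2.0 kcal/mol to -1.1 kcal/mol, median -1.8 kcal/mol. What to try on a further reaction of the class: take off 1.8 kcal/mol, allow a margin of 0.7 kcal/mol; at least four cases in five stayed inside that. For this reaction the median correction gives 27.9 kcal/mol, the computed barrier 27.7 kcal/mol: a gap of 0.2 kcal/mol, inside the margin.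

How often such an estimate holds was counted on some computed cases of the class; for further cases it may hold less often.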